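`Fc1ccc([C@H:7]2[CH:9]=[CH:1][S:8]2)cc1`

If the 4-fluorophenyl group on C7 is replaced by a pentafluorophenyl group, what does that do to this step?

The one change is on the aryl ring. The four ring hydrogens of `Fc1ccc([C@H]2C=CS2)cc1` are all fluorine atoms in `Fc1c(F)c(F)c([C@@H]2C=CS2)c(F)c1F`, and the fluorine opposite the point of attachment is common to both. Everything else in the two structures is identical: both carry a four-membered ring that holds one sulfur atom, and the aryl group stands on the ring carbon next to sulfur.

Now read the step from the drawing. The pentafluorophenyl member reacts as `Fc1c(F)c(F)c([C@@H:7]2[CH:9]=[CH:1][S:8]2)c(F)c1F>>Fc1c(F)c(F)c(/[CH:7]=[CH:9]/[CH:1]=[S:8])c(F)c1F`, and the 4-fluorophenyl member as `Fc1ccc([C@H:7]2[CH:9]=[CH:1][S:8]2)cc1>>Fc1ccc(/[CH:7]=[CH:9]/[CH:1]=[S:8])cc1`. S8-C7 breaks. C9-C7 rises to a double bond, S8-C1 rises to a double bond, and C1-C9 drops to a single bond. The ring has opened to a chain, and the sulfur atom ends up bound to C1 alone. The aryl group therefore sits directly on C7, an atom of the breaking bond, and the new fluorines stand on the ring attached to that atom.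

That leaves three questions. Does the barrier change, and in which direction? Does the transition state change at the breaking bond? Does the step end at a different energy?

A convention comes ahead of the numbers: unless the sentence names something else, read every energy as electronic energy at ωB97M-V/def2-TZVP on geometries from B3LYP-D3(BJ)/def2-SVP in the gas phase and every barrier as measured from the reactant at its lowest located minimum. In the calculation, from the 4-fluorophenyl member to the pentafluorophenyl member the barrier in electronic energy above the reactant at its lowest located minimum at ωB97M-V/def2-TZVP//B3LYP-D3(BJ)/def2-SVP in the gas phase goes up by 1.9 kcal/mol, from 21.6 kcal/mol to 23.5 kcal/mol.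

Turn next to the saddle point of each member, with one further convention: by bond order is meant the Wiberg bond order in the IAO basis, at B3LYP-D3(BJ)/def2-SVP. The bond to ask about is S8-C7, the one with the aryl group on its C7 end. How long is it there, and what share of its change in bond order has it made? The two members are about the same in the S8-C7 distance and the share of its change in bond order that S8-C7 has made, all at the transition state.

And where does each transition state stand along the path? The transition state is central in both members.

Then comes the end of the step, the open chain with its carbon-sulfur double bond. How do the two members compare there? The reaction energy in electronic energy between the reactant and the product, each at its lowest located minimum at ωB97M-V/def2-TZVP//B3LYP-D3(BJ)/def2-SVP in the gas phase for the 4-fluorophenyl member, -7.1 kcal/mol, and that for the pentafluorophenyl member, -6.5 kcal/mol, are about the same.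

One pair of barriers remains, to set beside the first pair. The barrier in electronic energy above the reactant at its lowest located minimum at B3LYP-D3(BJ)/def2-SVP in the gas phase for the pentafluorophenyl member, 15.9 kcal/mol, is higher than that for the 4-fluorophenyl member, 14.0 kcal/mol.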